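What did the forecaster see first? This: `c1(OC)c(O)cc(C[C@@H]([C@H](Cc2cc([c:3]([O:9][CH2:1][CH:8]=[CH2:2])[cH:7][c:5]2O)OC)C)C)cc1>>c1c(ccc(OC)c1O)C[C@H](C)[C@@H](C)CC1=[C:5]([C@@H:7]([C:3](=[O:9])C(OC)=C1)[CH2:2][CH:8]=[CH2:1])O`. The forecaster reasoned that one concerted shift would run through O9, C1, C8, C2, C7 and C3.

Now I read the drawing myself. C1-O9 breaks. C2-C7 forms. C8-C1 rises to a double bond. C2-C8 becomes a single bond. O9-C3 turns into a double bond. C3-C7 and C7-C5 drop to single bonds. In the product, C7 carries a hydrogen and the allyl group. The change drawn is a Claisen rearrangement of an allyl aryl ether.

Back to the forecaster. The forecaster expected a high cost. It reasoned that the ring would lose its aromatic stabilisation in the same step that would break the ether bond. The forecaster judged that the substituents should have small effects. The hydroxyl group on C5 should make C7 richer in electrons and should lower the barrier slightly. The methoxy group beside C3 was thought to twist the allyloxy group out of the ring plane. The forecaster assumed that this twist would pre-organise the reactant somewhat. The long chain with the second aryl ring should be remote. A fold in the reactant might add a small stabilisation, and that stabilisation would be partly lost at the saddle point.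

The forecaster pictured a dissociative transition state with breaking ahead of making. It expected the carbon-oxygen bond to stretch strongly. It reasoned that C2-C7 should stay long because the aromatic carbon would be a reluctant partner. It thought the transition state would come late.

I add no guess of my own. Now the calculation.

The source of both geometries and energies is a neural network potential, OrbMol v2. Numbers mean gas-phase electronic energy, measured from the starting minimum.

How high is the climb? The calculation shows a barrier of 35.5 kcal/mol. The blind forecast of 36.0 kcal/mol for the barrier came out 0.5 kcal/mol too high. Next comes a reaction energy of 5.7 kcal/mol between the path's two minima. The path was traced from a single initial conformer.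

Now the bonds. The Wiberg bond orders stem from GFN2-xTB. At the centre of the step I read C2-C7 with a bond order of 0.36 in the transition structure and C1-O9 with a bond order of 0.35. In the ring I read C3-C7 with a bond order of 1.21 and C7-C5 with a bond order of 1.21. The oxygen end shows O9-C3 with a bond order of 1.43. The allyl unit shows C8-C1 with a bond order of 1.46 and C2-C8 with a bond order of 1.46.

I turn to lengths. The carbon-oxygen bond is my next question. I find C1-O9 measuring 1.44 Å at the start of the path. Beside it I set C1-O9 at 2.02 Å at the saddle point. The guess of 2.15 Å for C1-O9 proved 0.13 Å too long.

One bond remains. The new carbon-carbon bond shows C2-C7 of length 1.56 Å at the product end. Against that stands C2-C7 at 2.14 Å in the transition state. The guess of 2.35 Å for C2-C7 turned out 0.21 Å too long. The potential was fitted to ωB97M-V with def2-TZVPD. To match DFT on steps of this kind, the energy of the saddle point was lowered by three tenths of a kcal/mol.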